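`CC(=O)[C:9]#[N+:2][O-:3].c1csc([CH:4]=[O:6])c1`

Which atoms make up the ring in which the bonds change? They are C9, N2 and O3 of one molecule and C4 and O6 of the other, five atoms in all, in `CC(=O)[C:9]#[N+:2][O-:3].c1csc([CH:4]=[O:6])c1>>CC(=O)[C:9]1=[N:2][O:3][C@@H:4](c2cccs2)[O:6]1`.

As drawn, from left to right, this step is a 1,3-dipolar cycloaddition of a nitrile oxide to a carbonyl group.

What are the two molecules on the left? In `CC(=O)[C:9]#[N+:2][O-:3]`, C9 carries an acetyl group and is triply bonded to N2, N2 bears a formal plus charge, and O3 bears a formal minus charge. In `[O:6]=[CH:4]c1cccs1`, C4 is the aldehyde carbon, double-bonded to O6, and it carries a thiophene ring, attached through the ring carbon next to sulfur.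

What stands on the right? There is one molecule, `CC(=O)C1=NO[C@@H](c2cccs2)O1`, with no formal charges and a new five-membered ring.

Which bonds are new? C9-O6 forms, and O3-C4 forms, each joining an atom of one reactant to an atom of the other.

Which bonds are gone? No bonded pair of the left side ends up apart. One of the three bonds between C9 and N2 is gone, which leaves C9-N2 double on the right. O6-C4 drops to a single bond.

What is new at C4? In the product C4 is a stereocentre, drawn with one configuration.

The class is one in which two molecules become one; everything here is at B3LYP-D3(BJ)/def2-SVP in the gas phase, the geometries and harmonic frequencies too; a reaction energy here is the product side's energy less the reactant side's, taken between the separate, relaxed molecules of the two sides; the free energies refer to 298.15 K and to ideal gases at 1 atm each; by the entropy term is meant minus the temperature times the step's change of entropy: plus where entropy falls, minus where it rises. The correction of this step is +15.8 kcal/mol: its reaction energy is -26.2 kcal/mol in electronic energy and -10.4 kcal/mol in free energy. The entropy term, taken alone, is +13.4 kcal/mol: joining two molecules into one turns translation and rotation into vibration; zero-point energy and thermal enthalpy account for the other +2.4 kcal/mol of the correction. Over all 30,148 computed steps in which two molecules become one, whatever their class, none larger than 28 non-hydrogen atoms, the median correction is +18.1 kcal/mol, four in five from +16.0 kcal/mol to +19.8 kcal/mol; for a similar step of a class not counted here the rule by the count of molecules says: add 18.1 kcal/mol to its electronic reaction energy; margin 2.1 kcal/mol. That count is mostly of cycloadditions, though, and a whole class of any kind can lie outside its margin, often at about 15 kcal/mol. Counting this class alone, 75 steps give a median correction of +17.4 kcal/mol, four in five between +16.2 kcal/mol and +18.4 kcal/mol; this step's own correction lies under that range. Knowing the class sharpens the estimate: add 17.4 kcal/mol to the electronic reaction energy of a further step to reach the one in free energy, margin 1.2 kcal/mol (how far that range reaches from its median: at least four in five of the counted steps stay within that margin); neither margin says how accurate a reaction energy is at this level: each measures the spread of the correction. The rule by the count of molecules, worked on this step, gives -8.1 kcal/mol where the calculation has -10.4 kcal/mol: 2.3 kcal/mol apart, outside that rule's margin of 2.1 kcal/mol. The class's rule, worked likewise: -26.2 kcal/mol plus 17.4 kcal/mol gives -8.8 kcal/mol, and that lies 1.6 kcal/mol from the computed -10.4 kcal/mol, outside the class's margin of 1.2 kcal/mol; here the class's rule comes nearer. For steps of this kind the more reliable ωB97M-V/def2-TZVP puts the electronic reaction energy about 8 kcal/mol lower than B3LYP-D3(BJ)/def2-SVP does, which would make it about -34 kcal/mol for this step.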